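`CC(C)[C:6]#[N+:7][N-:2]/[CH:9]=[C:1](/C)[CH3:8]`

Let us put the two key bonds on the board: H8-C8 has to break and H8-C6 has to form, in `CC(C)[C:6]#[N+:7][N-:2]/[CH:9]=[C:1](/C)[CH3:8]>>CC(C)/[CH:6]=[N:7]/[N:2]=[CH:9]\[C:1](C)=[CH2:8]`. H8 leaves the methyl carbon C8 and arrives on the nitrile carbon C6. Around that transfer the drawn skeleton rearranges. C8-C1 rises to a double bond, C9-N2 rises to a double bond, C1-C9 drops to a single bond, and N7-C6 drops from a triple to a double bond. The formal charges on N7 and N2 are gone in the product.

As drawn, from left to right, this step is a [1,6] shift of hydrogen from a methyl group, cis to the dipole on the far carbon of the vinyl group, to the nitrile carbon of an N-vinyl nitrile imine, giving an azine. This shift is one of two rival steps of this nitrile imine, and this calculation does not show it to beat the other, ring closure to a 4H-pyrazole.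

So how high does this saddle point stand? One saddle point can carry several numbers, all of them correct, so what do we mean by the barrier? Which kind of energy do we quote, and from which zero do we count?

Here is our convention for the board: the setting, unless another is named: electronic energy, ωB97M-V/def2-TZVP//B3LYP-D3(BJ)/def2-SVP, the gas phase, with a barrier measured from the reactant at its lowest located minimum. On that footing, the calculation arrives at a 26.9 kcal/mol barrier at ωB97M-V/def2-TZVP//B3LYP-D3(BJ)/def2-SVP in the gas phase, in electronic energy, above the reactant at its lowest located minimum. We now walk along the kinds of energy, one at a time. The next stop brings a 24.2 kcal/mol barrier at ωB97M-V/def2-TZVP//B3LYP-D3(BJ)/def2-SVP in the gas phase, in electronic energy with zero-point energy, above the reactant at its lowest located minimum. Then comes a 23.4 kcal/mol barrier at ωB97M-V/def2-TZVP//B3LYP-D3(BJ)/def2-SVP in the gas phase, in enthalpy, above the reactant at its lowest located minimum.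

The free energy of activation is the difference in Gibbs energy between the saddle point and the starting reactant, with thermal terms included, at a stated temperature and standard state. Our first entry of this kind is a 25.5 kcal/mol barrier at ωB97M-V/def2-TZVP//B3LYP-D3(BJ)/def2-SVP in the gas phase, in free energy (harmonic, 1 atm), above the reactant at its lowest located minimum. Changing the standard state puts a 25.5 kcal/mol barrier at ωB97M-V/def2-TZVP//B3LYP-D3(BJ)/def2-SVP in the gas phase, in free energy (harmonic, 1 M), above the reactant at its lowest located minimum on the board. The treatment of low modes then brings a 25.2 kcal/mol barrier at ωB97M-V/def2-TZVP//B3LYP-D3(BJ)/def2-SVP in the gas phase, in free energy (low modes after Grimme, 1 atm), above the reactant at its lowest located minimum. Its partner in the other standard state is a 25.2 kcal/mol barrier at ωB97M-V/def2-TZVP//B3LYP-D3(BJ)/def2-SVP in the gas phase, in free energy (low modes after Grimme, 1 M), above the reactant at its lowest located minimum.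

The calculation also offers a second ladder, whose rungs come as shifts. On that ladder, the barrier, counted from the reactant at its lowest located minimum, falls by 2.7 kcal/mol when electronic energy with zero-point energy takes the place of electronic energy at B3LYP-D3(BJ)/def2-SVP in the gas phase. Likewise, the barrier, counted from the reactant at its lowest located minimum, falls by 3.5 kcal/mol when enthalpy takes the place of electronic energy at B3LYP-D3(BJ)/def2-SVP in the gas phase. At its top, the barrier, counted from the reactant at its lowest located minimum, falls by 1.7 kcal/mol when free energy (low modes after Grimme, 1 M) takes the place of electronic energy at B3LYP-D3(BJ)/def2-SVP in the gas phase.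

That leaves the starting point of the count. Everything so far begins at the reactant at its lowest located minimum. The path has a starting point of its own, and from it we read a 23.4 kcal/mol barrier at ωB97M-V/def2-TZVP//B3LYP-D3(BJ)/def2-SVP in the gas phase, in electronic energy, above the minimum at the reactant end of the path.

Where does the step lead?

The step shows a -27.9 kcal/mol reaction energy at ωB97M-V/def2-TZVP//B3LYP-D3(BJ)/def2-SVP in the gas phase, in electronic energy, between the minima at the two ends of the path.

We also note a -22.6 kcal/mol reaction energy at B3LYP-D3(BJ)/def2-SVP in the gas phase, in electronic energy, between the minima at the two ends of the path.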